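`CCOC(=O)[C:2]1=[C:5](C)[N:3](C)[C:8](=[O:9])[C:7]1=[O:4]`

An ethyl ester group and two methyl groups sit on or next to the reacting atoms: the ester group on C2, one methyl group on C5 and the other on N3. The step as drawn is `CCOC(=O)[C:2]1=[C:5](C)[N:3](C)[C:8](=[O:9])[C:7]1=[O:4]>>CCOC(=O)[C:2](/[C:5](C)=[N:3]/C)=[C:7]=[O:4].[C-:8]#[O+:9]`. As drawn, from left to right, this step is a loss of carbon monoxide from a pyrrole-2,3-dione to an imidoylketene.

The reactant is a five-membered ring with one nitrogen atom in it. C2 is double-bonded to C5, C5 is joined to N3, N3 to the carbonyl carbon C8, C8 to the carbonyl carbon C7, and C7 to C2. C8 carries O9 and C7 carries O4. Two molecules stand on the product side. One is the open chain `CCOC(=O)[C:2](=[C:7]=[O:4])/[C:5](C)=[N:3]/C`, in which C2 carries the ester group, C5 and C7. The other is carbon monoxide, `[C-:8]#[O+:9]`, made up of C8 and O9. Two bonds break, N3-C8 and C8-C7, and the ring is gone. No bond joins atoms that were apart in the reactant. C2-C5 drops to a single bond, N3-C5 rises to a double bond, and C7-C2 rises to a double bond. C7 ends bonded to C2 and O4 alone. C8-O9, a double bond in the ring, is drawn as a triple bond in carbon monoxide, with a formal negative charge on C8 and a formal positive charge on O9.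

A reaction energy is the difference between the separate, relaxed molecules of the two sides; the comparison is of electronic energies in the gas phase; both levels are run on one set of geometries, from B3LYP-D3(BJ)/def2-SVP. This step's reaction energy is 37.6 kcal/mol at B3LYP/def2-SVP and 41.7 kcal/mol at B3LYP-D3(BJ)/def2-SVP, a shift of +4.1 kcal/mol. Within the class, over 226 counted steps, the shift has a median of +3.9 kcal/mol, eight of ten from +3.4 kcal/mol to +4.2 kcal/mol; among those counted, this step lies inside that span. Given a further step of the class, its reaction energy at B3LYP/def2-SVP plus 3.9 kcal/mol stands for the one at B3LYP-D3(BJ)/def2-SVP; 0.5 kcal/mol is the margin, as far as that span reaches from the median; it is the shift's spread that the margin measures: how near either level comes to the true value is another matter. On this step: 37.6 kcal/mol plus 3.9 kcal/mol gives 41.5 kcal/mol; at B3LYP-D3(BJ)/def2-SVP the calculation gives 41.7 kcal/mol, 0.2 kcal/mol away, inside the margin. On the same geometries the more reliable ωB97M-V/def2-TZVP gives this step a reaction energy of +31.4 kcal/mol.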